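The bonds that have to be made and broken go by the atom labels of `CO/[CH:9]=[CH:4]/[CH:2]=[CH2:5].N#C[C:3]#[CH:7]>>CO[C@@H:9]1[CH:4]=[CH:2][CH2:5][C:3](C#N)=[CH:7]1`. The step drawn here, read from left to right, is a Diels-Alder reaction with an alkyne as the dienophile.

The diene `[CH2:5]=[CH:2]/[CH:4]=[CH:9]/OC` is an open chain of four carbons, in the sequence C9, C4, C2, C5. C4-C9 and C5-C2 are drawn as double bonds, and C2-C4 is the single bond that links them. C9 is one end of this chain and bears a methoxy group, attached through its oxygen, and one hydrogen. C5 is the other end, a methylene end with two hydrogens. The inner carbons C4 and C2 bear one hydrogen each. The alkyne `[CH:7]#[C:3]C#N` has its triple bond between C3 and C7. C3 bears the cyano group, and C7 bears one hydrogen.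

Two bonds form. C5-C3 joins the methylene end of the diene to the alkyne carbon with the cyano group, and C9-C7 joins the methoxy-bearing end to the alkyne carbon with the hydrogen. C4-C9 drops to a single bond, and so does C5-C2, while C2-C4 rises to a double bond. C3-C7 goes from a triple bond to a double bond. At the saddle point the reacting atoms form a ring of six atoms.

The product `CO[C@@H:9]1[CH:4]=[CH:2][CH2:5][C:3](C#N)=[CH:7]1` has a new six-membered carbon ring with two double bonds in it. C9 is now a stereocentre bearing the methoxy group and one hydrogen, C5 is a ring methylene group, and C3 holds the cyano group on a ring double bond, with its hydrogen on C7.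

Geometries from B3LYP-D3(BJ)/def2-SVP; on them electronic energies in the gas phase, barriers from the separated molecules. 14.1 kcal/mol at B3LYP-D3(BJ)/def2-SVP, 16.4 kcal/mol at B3LYP-D3(BJ)/def2-TZVP: this step's barrier moves by +2.3 kcal/mol between the two. In its class, 78 steps computed alike, the same change comes to +2.5 kcal/mol in the median and to between +1.6 kcal/mol and +3.1 kcal/mol in eight of ten: this step lies inside that span. Add the class's median to a barrier at B3LYP-D3(BJ)/def2-SVP: in eight of ten or more of these steps the sum lay within 0.9 kcal/mol of the barrier at B3LYP-D3(BJ)/def2-TZVP; on a next step of the class allow for as much. On this step itself 14.1 kcal/mol with the median added gives 16.6 kcal/mol, 0.2 kcal/mol from the 16.4 kcal/mol at B3LYP-D3(BJ)/def2-TZVP: within that allowance.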